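A: Look at `c1coc([C:1]2=[CH:8][C@@H:7]3O[C@H:9]2[CH:2]=[CH:5]3)n1`. C7 and C9 are bridgeheads, each with one hydrogen, and the oxygen atom links them. Two carbon-carbon double bonds span the gap between them: one joins C1 and C8, the other joins C2 and C5. The oxazole ring sits on C1, right next to the bridgehead C9. C8 carries a hydrogen and lies next to C7. C2 and C5 carry hydrogens alone.

B: Which bonds can go?

A: Each bridgehead can give up one of its links to an alkene carbon. Two pairs make sense: the pair that frees C1 and C8, or the pair that frees C2 and C5.

B: Take the pair with the oxazole.

A: On path 1, written `c1coc([C:1]2=[CH:8][C@@H:7]3O[C@H:9]2[CH:2]=[CH:5]3)n1>>o1[cH:9][cH:2][cH:5][cH:7]1.c1coc([C:1]#[CH:8])n1`, C9-C1 and C7-C8 break. C8-C1 ends as the triple bond of `C#Cc1ncco1`. C9-C2 and C5-C7 rise to double bonds, C2-C5 drops to a single bond, and the remaining ring is `c1ccoc1`.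

B: And the other pair?

A: On path 2, C9-C2 and C7-C5 break. C5-C2 ends as the triple bond of `C#C`. C9-C1 and C8-C7 rise to double bonds, C1-C8 drops to a single bond, and the oxazole remains on the ring of `c1coc(-c2ccoc2)n1`.

B: Do both paths keep the same bridgeheads in the new ring?

A: Yes. C7, C9 and the oxygen atom stay in the furan ring on both paths. On path 1, C2 and C5 complete that ring; on path 2, C1 and C8 complete it.

B: And the oxazole is on C1 both times?

A: On C1 both times. On path 1, C1 leaves with C8. On path 2, C1 stays in the ring, between C9 and C8.

B: What would one pick from the structures alone?

A: The forecaster reasoned that the oxazole on C1 would conjugate with the developing triple bond on path 1. The forecaster argued that an electron-poor alkyne of this kind should leave a furan easily. It thought that on path 2 the breaking bonds would be remote from the substituent. The forecaster judged that plain acetylene would be the more demanding fragment to expel. The forecaster expected that path 1 would have the lower barrier.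

B: And the barriers?

A: Unless something else is named, an energy here is an electronic energy at ωB97M-V/def2-TZVP on geometries from B3LYP-D3(BJ)/def2-SVP in the gas phase, and a barrier is counted from the reactant at its lowest located minimum. The blind forecast that path 1 would have the lower barrier does not hold: the barrier in electronic energy above the reactant at its lowest located minimum at ωB97M-V/def2-TZVP//B3LYP-D3(BJ)/def2-SVP in the gas phase on path 1, 41.3 kcal/mol, and that on path 2, 41.9 kcal/mol, are about the same.

B: How even is the bond breaking at each saddle point?

A: Bond orders are Wiberg bond orders in the IAO basis and charges are IAO charges, at B3LYP-D3(BJ)/def2-SVP. Path 1 shows a synchronicity of 0.98 at the transition state of path 1, and C9-C1 and C7-C8 are about equally far along at the transition state of path 1.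

B: Path 2?

A: Path 2 shows a synchronicity of 0.93 at the transition state of path 2.

B: How do the two barriers stand against each other?

A: The barrier in electronic energy above the reactant at its lowest located minimum at ωB97M-V/def2-TZVP//B3LYP-D3(BJ)/def2-SVP in the gas phase of path 2 and that of path 1 lie 0.6 kcal/mol apart, which counts as about the same. Path 1 and path 2 lie too close to name a winner.

B: Then what can we compare at the two saddle points? Start with the bridgeheads and the breaking bonds.

A: The two paths are about the same in the mean share of their change in bond order that the two breaking bonds have made, the charge on C9 and the charge on C7, all at the transition state.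

B: And the carbons that leave? The oxazole stands on only one of them.

A: The leaving pair has C8 with a charge of -0.20 e at the transition state of path 1 and C1 with a charge of -0.09 e. The other leaving pair has C5 with a charge of -0.22 e at the transition state of path 2 and C2 with a charge of -0.21 e.

B: Now the product sides: `c1ccoc1` with `C#Cc1ncco1`, against `C#C` with `c1coc(-c2ccoc2)n1`. How do they compare?

A: The reaction energy in electronic energy between the separate, relaxed molecules of the two sides at ωB97M-V/def2-TZVP//B3LYP-D3(BJ)/def2-SVP in the gas phase on path 1, 20.2 kcal/mol, is higher than that on path 2, 16.5 kcal/mol.

B: And the barriers at the level of the geometries?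

A: The barrier in electronic energy above the reactant at its lowest located minimum at B3LYP-D3(BJ)/def2-SVP in the gas phase on path 2, 37.2 kcal/mol, is higher than that on path 1, 35.8 kcal/mol.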